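You asked what the two molecules share, and the answer begins with what stays put: every bond survives the step, and the start and the end carry one drawing. OrbMol v2 (a neural network potential) produced energies and structures. Here is the pair: `CC(C)c1ccccc1C(=O)Nc1sc2c([c:6]1[C:1](=[O:2])[N:3]1[CH2:4]COC[CH2:5]1)CCOC2`, molecule A, and `C#[C:10][C:7]([N:9]1[CH2:8][C@@H](C(=O)NCc2cccs2)N(c2ccc(Cl)c(Cl)c2)C[CH2:12]1)=[O:11]`, molecule B. Each shows a turn about the carbon-nitrogen bond in a tertiary amide.

Read the moving part first. In both drawings a carbonyl carbon holds one oxygen and one ring nitrogen, and that nitrogen sits in a saturated ring with a methylene group on each flank. The third bond at the carbonyl carbon is where they part. C1 of molecule A goes to C6, a thiophene carbon, while C7 of molecule B goes to C10, the inner carbon of a terminal alkyne. The rings part as well: molecule A has a morpholine ring, and molecule B has a piperazine ring.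

Now look farther out. The thiophene of molecule A is fused to a saturated ring holding one oxygen, and its carbon beside C6 carries an amide nitrogen joined to a benzoyl group with an ortho isopropyl substituent. The piperazine of molecule B carries a dichlorophenyl group on its second nitrogen and, on the ring carbon bonded to C8, a carboxamide leading through a methylene group to a thiophene. The molecules differ in more than the groups beside the axis.

Follow molecule A through its step. In the first minimum C4 of molecule A stands on the side of O2, and in the second minimum C5 does. The drawing makes C4 and C5 of molecule A equivalent: the two ends differ only in how the rest is folded. In the first minimum C1-N3 of molecule A is 1.37 Å, at the saddle point 1.43 Å, in the second minimum 1.37 Å. The group joined through C6-C1 of molecule A turns as well.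

Before any energy, fix the reference point. Barriers start from the starting minimum, as gas-phase electronic energy. The step takes a climb of 13.3 kcal/mol to the saddle point for molecule A. A single starting conformer stands behind each barrier. The end minus the start of molecule A comes to 0.7 kcal/mol, and the two count as level.

Molecule B has ring flanks that differ in the drawing: C8 leads to the substituted ring carbon, and C12 leads to an unsubstituted methylene group. C12 and C8 of molecule B trade places: C12 is on the side of O11 in the first minimum, C8 in the second minimum. In the first minimum the torsion angle O11-C7-N9-C12 of molecule B is about 0°, at the transition state 66°, in the second minimum about 180°. At the saddle point the dihedral angle O11-C7-N9-C8 of molecule B comes to -62°; it is about 175° in the first minimum and about 0° in the second minimum. At the saddle point C12 and C8 of molecule B straddle the carbonyl plane and lean toward O11. C7-N9 of molecule B moves from 1.36 Å through 1.43 Å at the saddle to 1.36 Å. The sum of the three bond angles at N9 of molecule B reads about 340° at the saddle, against 360° in the first minimum and 360° in the second minimum. C7-O11 of molecule B goes from 1.22 Å in the first minimum to 1.20 Å in the transition state and to 1.21 Å in the second minimum. C7-C10 of molecule B goes from 1.46 Å in the first minimum to 1.45 Å at the transition state and to 1.47 Å in the second minimum.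

Its energy profile passes through a saddle point 19.1 kcal/mol above the start for molecule B and then presents a return barrier of molecule B of 17.5 kcal/mol. The step of molecule B ends 1.6 kcal/mol above its start. Each molecule has one computed saddle point here, and more may exist. Every length, angle and energy here comes from that one calculation. OrbMol v2 mimics ωB97M-V with def2-TZVPD. Now set the two barriers side by side. Molecule B has the higher barrier, 5.8 kcal/mol above that of molecule A.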